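Read as drawn, the reacting atoms of `C[C:6]1(C)[C:2](=O)[CH:5]=[C:9]1c1ccccc1F>>C[C:6](C)=[C:9](c1ccccc1F)[CH:5]=[C:2]=O` carry these groups: C6 bears two methyl groups, C9 bears a phenyl ring with a fluorine atom at an ortho position, C5 bears one hydrogen, and C2 bears the carbonyl oxygen. The step drawn here, read from left to right, is an electrocyclic ring opening of a cyclobutenone to a vinylketene.

In the reactant, `C[C:6]1(C)[C:2](=O)[CH:5]=[C:9]1c1ccccc1F`, four carbon atoms make up the ring, linked in the sequence C2, C5, C9, C6 and back to C2. C5 and C9 share the double bond of the ring. C2 is the carbonyl carbon, with C5 and C6 as its two ring neighbours. C6 carries no hydrogen and is joined to C2 and to C9, which places the two methyl groups on the ring atom between the carbonyl carbon and the aryl-bearing carbon. The hydrogen on C5 stands on the ring atom between the carbonyl carbon and C9. The fluorine lies outside the ring, on the aryl group attached to C9.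

In the product, `C[C:6](C)=[C:9]([CH:5]=[C:2]=O)c1ccccc1F`, these same four carbon atoms form an open chain running from C6 through C9 and C5 to C2, and the chain ends in the oxygen on C2.

Each of the four bonds of the drawn ring takes part in the change. C2-C6 breaks, and it is the one bond that does so; no new bond forms between atoms that were previously unconnected. C2-C5 rises to a double bond, which leaves C2 doubly bonded to both C5 and oxygen. C9-C6 rises to a double bond, which leaves the two methyl groups on one end of a carbon-carbon double bond and the aryl group on the other end. C5-C9 drops to a single bond. The methyl groups, the aryl group and the hydrogen stay on the atoms that bore them in the reactant.

The two drawings fix the end points of the step and the list of bonds that change. The position of the saddle point between those end points belongs to the calculation, and it is read here on the breaking bond C2-C6.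

Counted from the minimum at the reactant end of the path, the energies are electronic, at B3LYP-D3(BJ)/def2-SVP in the gas phase; how far a bond has come is measured by the share made of its change in Wiberg bond order from end to end of the path. This step's barrier is 28.1 kcal/mol and its reaction energy +2.5 kcal/mol. At the saddle point C2-C6 measures 2.12 Å (bond order 0.39). 60%: so far the breaking bond has come at the saddle point; over 632 steps of the class, computed alike, the median is 59%, and the middle eight tenths run from 56% to 63%: this step lies inside that span. These steps split at their median reaction energy, -1.5 kcal/mol: the half with the lower reaction energies has its saddle points at a median of 58%, the other half at 60%: in this class the bonds have come less far at the saddle points of the steps with the lower reaction energies; this step is of the half with the higher reaction energies. Its class beside two others computed alike, in the order of their median reaction energies; each gives that median and the median of how far the bonds have come at the saddle points: a 1,3-dipolar cycloaddition of a nitrile ylide to an alkene, 166 steps: -61.9 kcal/mol, 23%; a rearrangement of an isocyanide to a nitrile, 195 steps: -19.3 kcal/mol, 61%; this step's class, 632 steps: -1.5 kcal/mol, 59%. On a next step of this step's class allow for 4 points to either side of the class's median: eight of ten or more of its steps lie within that; less far the lower that next step's reaction energy. At the more reliable ωB97M-V/def2-TZVP the median reaction energy for the 1,3-dipolar cycloaddition of a nitrile ylide to an alkene would be about -70 kcal/mol in place of -61.9 kcal/mol.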